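`N#C[C:6]#[N+:7][O-:2].CSC1=CC(=O)[CH:1]=[CH:9]C1=O`

Two bonds have to be made, C6-C9 and O2-C1, to get across `N#C[C:6]#[N+:7][O-:2].CSC1=CC(=O)[CH:1]=[CH:9]C1=O>>CSC1=CC(=O)[C@@H:1]2[O:2][N:7]=[C:6](C#N)[C@@H:9]2C1=O`. C6 carries the cyano group and is bonded to N7, and O2 is bonded to N7 as well. C1 and C9 are the two hydrogen-bearing carbons of one double bond in the six-membered ring, whose other double bond bears the methylthio group. No bond is lost outright: C9-C1 drops to a single bond, and C6-N7 is drawn triple on the left and double on the right. O2, N7, C6, C9 and C1 then make up a new ring of five atoms.

The step drawn here, read from left to right, is a 1,3-dipolar cycloaddition of a nitrile oxide to an alkene.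

How high is the climb to the saddle point? And how much of that height depends on the kind of energy, the method and the medium we choose to quote?

The setting, unless another is named: electronic energy, ωB97M-V/def2-TZVP//B3LYP-D3(BJ)/def2-SVP, the gas phase, with a barrier measured from the separated molecules. On that footing the calculation finds a 12.6 kcal/mol barrier in electronic energy above the separated molecules at ωB97M-V/def2-TZVP//B3LYP-D3(BJ)/def2-SVP in the gas phase.

Zero-point energy is the energy of vibration that a molecule keeps even in its lowest state. Counting it in, the climb comes out as a 12.5 kcal/mol barrier in electronic energy with zero-point energy above the separated molecules at ωB97M-V/def2-TZVP//B3LYP-D3(BJ)/def2-SVP in the gas phase. Enthalpy is the next kind, and it gives a 12.2 kcal/mol barrier in enthalpy above the separated molecules at ωB97M-V/def2-TZVP//B3LYP-D3(BJ)/def2-SVP in the gas phase. Moving on to free energy, the saddle point stands at a 23.7 kcal/mol barrier in free energy (harmonic, 1 atm) above the separated molecules at ωB97M-V/def2-TZVP//B3LYP-D3(BJ)/def2-SVP in the gas phase. Handling the low modes separately gives a 24.5 kcal/mol barrier in free energy (low modes after Grimme, 1 atm) above the separated molecules at ωB97M-V/def2-TZVP//B3LYP-D3(BJ)/def2-SVP in the gas phase. A different standard state gives a 21.8 kcal/mol barrier in free energy (harmonic, 1 M) above the separated molecules at ωB97M-V/def2-TZVP//B3LYP-D3(BJ)/def2-SVP in the gas phase. The low-mode treatment on that same standard state gives a 22.7 kcal/mol barrier in free energy (low modes after Grimme, 1 M) above the separated molecules at ωB97M-V/def2-TZVP//B3LYP-D3(BJ)/def2-SVP in the gas phase.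

What does the choice of method do to the number? In the calculation, one set of structures, the saddle point and the minima on both sides as optimised at B3LYP-D3(BJ)/def2-SVP, gives a barrier in electronic energy above the separated molecules in the gas phase of 9.3 kcal/mol at B3LYP-D3(BJ)/def2-SVP, 12.6 kcal/mol at M06-2X/6-31G(d), 12.9 kcal/mol at ωB97X-D/def2-SVP and 12.6 kcal/mol at ωB97M-V/def2-TZVP. Set against the method used for the geometries, from B3LYP-D3(BJ)/def2-SVP to M06-2X/6-31G(d)//B3LYP-D3(BJ)/def2-SVP the barrier, counted from the separated molecules, rises by 3.3 kcal/mol; both barriers are in electronic energy in the gas phase. On the same footing, from B3LYP-D3(BJ)/def2-SVP to ωB97X-D/def2-SVP//B3LYP-D3(BJ)/def2-SVP the barrier, counted from the separated molecules, rises by 3.6 kcal/mol; both barriers are in electronic energy in the gas phase.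

Last comes the medium, tried in four ways. In the calculation, at B3LYP-D3(BJ)/def2-SVP, in electronic energy, a conductor-like polarizable continuum model of acetonitrile in place of the gas phase moves the barrier, counted from the separated molecules, by 0.0 kcal/mol: the two values count as about the same. With the other treatment of that liquid, at B3LYP-D3(BJ)/def2-SVP, in electronic energy, the SMD (solvation model based on density) continuum model of acetonitrile in place of the gas phase moves the barrier, counted from the separated molecules, by 0.2 kcal/mol: the two values count as about the same. Turning to the second liquid, at B3LYP-D3(BJ)/def2-SVP, in electronic energy, a conductor-like polarizable continuum model of toluene in place of the gas phase moves the barrier, counted from the separated molecules, by 0.0 kcal/mol: the two values count as about the same. For its other treatment, at B3LYP-D3(BJ)/def2-SVP, in electronic energy, the SMD (solvation model based on density) continuum model of toluene in place of the gas phase raises the barrier, counted from the separated molecules, by 1.5 kcal/mol.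

Where does the step lead? The step has a reaction energy that comes to -37.3 kcal/mol in electronic energy between the minima at the two ends of the path at ωB97M-V/def2-TZVP//B3LYP-D3(BJ)/def2-SVP in the gas phase. The calculation also has a reaction energy that comes to -25.2 kcal/mol in electronic energy between the minima at the two ends of the path at B3LYP-D3(BJ)/def2-SVP in the gas phase.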